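Faced with `C[n:5]1[n:4][n:1][c:3](-c2ccc(Cc3ccccc3)o2)[n:9]1>>C[N-:5][N+:9]#[C:3]c1ccc(Cc2ccccc2)o1.[N:4]#[N:1]`, the forecaster thought first of what the ring would have to give up. As drawn, from left to right, this step is a loss of dinitrogen from a 2,5-disubstituted tetrazole to a nitrile imine. The tetrazole ring has five atoms, four of them nitrogen. N5 carries the methyl group and C3 carries the furan ring, which in turn bears a benzyl group. Two ring bonds break, C3-N1 and N5-N4. N4 and N1 leave as dinitrogen, while N5, N9 and C3 stay joined in a chain with the methyl group at one end and the furan at the other.

The forecaster reasoned that losing the stabilization of the intact ring would be costly. It expected the nitrile imine to be a high-energy species, even with very stable dinitrogen leaving. It thought the furan on C3 should help slightly by spreading the new nitrile-imine character into its ring. It thought the methyl group on N5 should give slight help at the anionic end. Neither group should bring the barrier down much, the forecaster concluded. From these points the forecaster inferred a figure for the barrier.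

On the shape of the saddle point, the forecaster argued that the ring should distort strongly before the change toward the linear nitrile imine and the triple bond of dinitrogen could pay off. It concluded that the transition state would be late, with both breaking bonds stretched and the whole structure looking more like the products than the reactant. It expected C3-N1 to be the longer of the two, since carbon should let go of a bond willingly as C3 starts its triple bond to N9. The furan group on C3 should support that, and N5-N4 would stretch less.

Now for the calculation. Barriers are counted from the reactant at its lowest located minimum; unless something else is named they are given in electronic energy, in the gas phase, at ωB97M-V/def2-TZVP//B3LYP-D3(BJ)/def2-SVP. The saddle point it locates has a single imaginary frequency of 432i cm-1. The height of that saddle point comes out as a 50.8 kcal/mol barrier in electronic energy above the reactant at its lowest located minimum at ωB97M-V/def2-TZVP//B3LYP-D3(BJ)/def2-SVP in the gas phase. The blind forecast of 44.0 kcal/mol for the barrier in electronic energy above the reactant at its lowest located minimum at ωB97M-V/def2-TZVP//B3LYP-D3(BJ)/def2-SVP in the gas phase came out 6.8 kcal/mol too low. For the step as a whole the calculation gives a reaction energy of 24.7 kcal/mol in electronic energy between the separate, relaxed molecules of the two sides at ωB97M-V/def2-TZVP//B3LYP-D3(BJ)/def2-SVP in the gas phase.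

A chemist reading this wants to see next how open the ring is at the top of the climb. The carbon-nitrogen bond starts with a C3-N1 distance of 1.36 Å at the reactant end of the path, and the optimised saddle point has a C3-N1 distance of 1.81 Å at the transition state. The forecast of 2.10 Å for C3-N1 came out 0.29 Å too long. The breaking bond between the two nitrogens starts with an N5-N4 distance of 1.33 Å at the reactant end of the path, and the saddle point has an N5-N4 distance of 2.09 Å at the transition state. The forecast of 1.90 Å for N5-N4 came out 0.19 Å too short.

Bond orders come next. By bond order is meant the Wiberg bond order in the IAO basis, by charge the IAO charge, at B3LYP-D3(BJ)/def2-SVP. The bond order of N5-N4 at the transition state, 0.37, is smaller than that of C3-N1, 0.53. Elsewhere in the ring the saddle point shows a bond order of 1.82 for C3-N9 at the transition state, a bond order of 2.48 for N4-N1 and a bond order of 1.42 for N9-N5. The charges can be read atom by atom. N5 shows a charge of 0.15 e on N5 at the reactant end of the path and a charge of -0.15 e on N5 at the transition state. C3 shows a charge of 0.16 e on C3 at the reactant end of the path and a charge of 0.08 e on C3 at the transition state. In the motion across the saddle point, C3-N1 makes up 76% of the stretching of the two breaking bonds in the imaginary mode, and N5-N4 makes up 24% of the stretching of the two breaking bonds in the imaginary mode. Along the path the bonds change in one stage. C3-N1 has covered 60% of the way to its product bond order at the transition state, and N5-N4 has covered 72% of the way to its product bond order. On average the two breaking bonds stand at 66% of their change in bond order. On the overall look of the saddle point, the blind forecast that the transition state would be late holds: the transition state is late.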